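`C=CC[N+:2](=[CH2:3])[O-:6].C[C:8](C1CC1)=[CH2:5]`

Five atoms make up the ring in which the bonds change in this case: N2, C3 and O6 on one partner, C8 and C5 on the other. The reaction as drawn runs `C=CC[N+:2](=[CH2:3])[O-:6].C[C:8](C1CC1)=[CH2:5]>>C=CC[N:2]1[CH2:3][C@:8](C)(C2CC2)[CH2:5][O:6]1`. The step drawn here, read from left to right, is a 1,3-dipolar cycloaddition of a nitrone to an alkene.

Reading the left side, `C=CC[N+:2](=[CH2:3])[O-:6]` has N2 at its centre. This nitrogen bears a formal positive charge, is double-bonded to the methylene carbon C3 and single-bonded to O6, which bears a formal negative charge, and also carries a three-carbon chain with a terminal double bond of its own. In `[CH2:5]=[C:8](C)C1CC1`, C8 bears a methyl group and a cyclopropyl ring and is double-bonded to the methylene end C5. On the right stands `C=CC[N:2]1[CH2:3][C@:8](C)(C2CC2)[CH2:5][O:6]1`, where N2 is bonded to both C3 and O6 and the formal charges are gone. C8, still carrying its methyl group and cyclopropyl ring, is drawn there as a stereocentre.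

Two new bonds close the ring: C3-C8 forms, and O6-C5 forms. Each methylene carbon thus gains its new partner from the other molecule. C3-N2 drops to a single bond, and C8-C5 drops to a single bond. N2-O6 is drawn single on both sides. The transition state treated here is the exo one, with the methyl group as the reference group.

Following the path calls for two conventions. Unless something else is named, barriers are counted from the complex of the two partners and given in electronic energy, in the gas phase, at B3LYP-D3(BJ)/def2-SVP. The charges are IAO charges and the bond orders are of Wiberg's kind, in the IAO basis.

The pairs to look at are C3 with C8 and O6 with C5, the atoms of the two new bonds. 2% of the way along the stretch of the path in which the bonds change, the electronic energy at B3LYP-D3(BJ)/def2-SVP in the gas phase lies 6.9 kcal/mol above the complex of the two partners; C3-C8 measures 2.75 Å (bond order 0.05), O6-C5 measures 2.55 Å (0.06).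

Where on that stretch does the transition state lie? The transition state is reached at 51% of the stretch of the path in which the bonds change. How high does it stand? The calculation arrives at a barrier that comes to 18.3 kcal/mol above the complex of the two partners, in electronic energy at B3LYP-D3(BJ)/def2-SVP in the gas phase. Beside it stands a barrier that comes to 21.3 kcal/mol above the complex of the two partners, in electronic energy at ωB97M-V/def2-TZVP//B3LYP-D3(BJ)/def2-SVP in the gas phase. Along the path the bonds change in one stage.

How far have the two forming bonds changed at that saddle point? At the transition state the two forming bonds stand, on average, at 41% of their change in bond order; under 40% counts as early and over 60% as late, so it is central; the per cent of the stretch measures something else, the place on the way.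

The same two pairs of atoms, C3 with C8 and O6 with C5, come into view once more. 96% of the way along the stretch of the path in which the bonds change, the electronic energy at B3LYP-D3(BJ)/def2-SVP in the gas phase lies 9.7 kcal/mol below the complex of the two partners; C3-C8 measures 1.65 Å (bond order 0.90), O6-C5 measures 1.61 Å (0.87). The path goes on beyond the point at 96% of that stretch: the energy there is still 10.1 kcal/mol above the minimum at the product end of the path. The step has a reaction energy of -19.8 kcal/mol between the minima at the two ends of the path, in electronic energy at B3LYP-D3(BJ)/def2-SVP in the gas phase.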